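Notes to self, for later. The bonds to make in `C[N+:3](=[CH2:6])[N-:4]C(=O)C(F)(F)F.N#CC[CH:1]=[CH2:8]>>C[N:3]1[CH2:6][C@@H:1](CC#N)[CH2:8][N:4]1C(=O)C(F)(F)F` are C6-C1 and N4-C8. Nothing drawn here is lost altogether. C6-N3 drops to a single bond, and C1-C8 drops to a single bond.

As drawn, from left to right, this step is a 1,3-dipolar cycloaddition of an azomethine imine to an alkene.

Reading the left side: N3 carries a methyl group and the formal plus charge, and C6 is the methylene end doubly bonded to it. N4 carries the formal minus charge and the carbonyl group that bears the trifluoromethyl group. In the partner, C8 is the terminal methylene end and C1 carries the cyanomethyl group. On the right, the ring has five members: N3, C6, C1, C8 and N4, with N4 still joined to N3.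

The saddle point has the endo shape, with cyanomethyl as the reference group. It and the minima on both sides were optimised at B3LYP-D3(BJ)/def2-SVP, and every other level is a single point on those geometries. How high is the barrier at each level? What does each level give for the reaction energy? How far does each barrier lie from the one at the geometry's own level?

What follows is electronic energy at B3LYP-D3(BJ)/def2-SVP in the gas phase, with each barrier counted from the separated molecules, wherever nothing else is named. The saddle point as optimised has a barrier of 4.3 kcal/mol above the separated molecules, in electronic energy at B3LYP-D3(BJ)/def2-SVP in the gas phase. Changing the basis set alone gives a barrier of 3.8 kcal/mol above the separated molecules, in electronic energy at B3LYP-D3(BJ)/6-31G(d)//B3LYP-D3(BJ)/def2-SVP in the gas phase. The next single point brings a barrier of 14.1 kcal/mol above the separated molecules, in electronic energy at B3LYP/def2-SVP//B3LYP-D3(BJ)/def2-SVP in the gas phase. Its partner on the other basis set brings a barrier of 13.5 kcal/mol above the separated molecules, in electronic energy at B3LYP/6-31G(d)//B3LYP-D3(BJ)/def2-SVP in the gas phase. Another functional then gives a barrier of 6.8 kcal/mol above the separated molecules, in electronic energy at M06-2X/6-31G(d)//B3LYP-D3(BJ)/def2-SVP in the gas phase. On its other basis set, the calculation has a barrier of 9.0 kcal/mol above the separated molecules, in electronic energy at M06-2X/6-311+G(d,p)//B3LYP-D3(BJ)/def2-SVP in the gas phase.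

Now the two ends of the path, taken in the same order of levels. The geometry's own level has a -45.3 kcal/mol reaction energy between the separate, relaxed molecules of the two sides, in electronic energy at B3LYP-D3(BJ)/def2-SVP in the gas phase. Next stands a -45.4 kcal/mol reaction energy between the separate, relaxed molecules of the two sides, in electronic energy at B3LYP-D3(BJ)/6-31G(d)//B3LYP-D3(BJ)/def2-SVP in the gas phase. The following single point brings a -36.4 kcal/mol reaction energy between the separate, relaxed molecules of the two sides, in electronic energy at B3LYP/def2-SVP//B3LYP-D3(BJ)/def2-SVP in the gas phase. Its partner shows a -36.5 kcal/mol reaction energy between the separate, relaxed molecules of the two sides, in electronic energy at B3LYP/6-31G(d)//B3LYP-D3(BJ)/def2-SVP in the gas phase. The remaining pair opens with a -51.3 kcal/mol reaction energy between the separate, relaxed molecules of the two sides, in electronic energy at M06-2X/6-31G(d)//B3LYP-D3(BJ)/def2-SVP in the gas phase. It closes with a -45.9 kcal/mol reaction energy between the separate, relaxed molecules of the two sides, in electronic energy at M06-2X/6-311+G(d,p)//B3LYP-D3(BJ)/def2-SVP in the gas phase.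

Now the shifts in the barrier, each against the geometry's own level. Take the basis set alone to begin with: going from B3LYP-D3(BJ)/def2-SVP to B3LYP-D3(BJ)/6-31G(d)//B3LYP-D3(BJ)/def2-SVP, in electronic energy in the gas phase, moves the barrier, counted from the separated molecules, by 0.5 kcal/mol: the two values count as about the same. For the next single point, going from B3LYP-D3(BJ)/def2-SVP to B3LYP/def2-SVP//B3LYP-D3(BJ)/def2-SVP, in electronic energy in the gas phase, raises the barrier, counted from the separated molecules, by 9.8 kcal/mol. For its partner on the other basis set, going from B3LYP-D3(BJ)/def2-SVP to B3LYP/6-31G(d)//B3LYP-D3(BJ)/def2-SVP, in electronic energy in the gas phase, raises the barrier, counted from the separated molecules, by 9.2 kcal/mol (this shift includes the effect of dropping the dispersion correction). Turning to the remaining functional, going from B3LYP-D3(BJ)/def2-SVP to M06-2X/6-31G(d)//B3LYP-D3(BJ)/def2-SVP, in electronic energy in the gas phase, raises the barrier, counted from the separated molecules, by 2.5 kcal/mol. And on its other basis set, going from B3LYP-D3(BJ)/def2-SVP to M06-2X/6-311+G(d,p)//B3LYP-D3(BJ)/def2-SVP, in electronic energy in the gas phase, raises the barrier, counted from the separated molecules, by 4.7 kcal/mol.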